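At the reactant end of the path stand the two partners of the step `COC[CH2:4][OH:7].FC[CH:9]=[O:6]>>COC[CH:4]=[O:7].FC[CH2:9][OH:6]`. The step drawn here, read from left to right, is an uncatalysed transfer of two hydrogens from an alcohol to a carbonyl group. The alcohol is `COC[CH2:4][OH:7]`: C4 carries the hydroxyl group, made up of O7 and H7, and also H4, and a methoxy group stands on the neighbouring carbon. The carbonyl compound is `FC[CH:9]=[O:6]`: C9 is double-bonded to O6, and fluorine stands on the neighbouring carbon. Reading the two sides of the drawing against each other gives four bonds that are made or lost. Two bonds break, H4-C4 and O7-H7. Two bonds form, H4-C9 and H7-O6. H4 thus passes from carbon to carbon, and H7 from oxygen to oxygen. In the drawn products, C4-O7 rises to a double bond and C9-O6 drops to a single bond. The alcohol carbon C4 becomes a carbonyl carbon in `COC[CH:4]=[O:7]`, and the carbonyl carbon C9 becomes an alcohol carbon in `[OH:6][CH2:9]CF`, which bears the former H4 on C9 and the former H7 on O6. What the drawing leaves open is the course of these four changes along the path.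

Unless the sentence names something else, read every energy as electronic energy at B3LYP-D3(BJ)/def2-SVP in the gas phase and every barrier as measured from the complex of the two partners. Bond orders are Wiberg bond orders in the IAO basis. The atoms to look at are H4 and H7: 26% into the stretch of the path in which the bonds change, the electronic energy at B3LYP-D3(BJ)/def2-SVP in the gas phase stands at 17.3 kcal/mol above the complex of the two partners; H4-C9 is 1.61 Å long (bond order 0.14), H7-O6 is 1.49 Å long (0.16), H4-C4 is 1.13 Å long (0.78), O7-H7 is 0.99 Å long (0.71).

Where does the transition state lie? The transition state lies at 46% of the stretch of the path in which the bonds change. How high does it stand? The calculation arrives at a barrier that comes to 26.8 kcal/mol in electronic energy above the complex of the two partners at B3LYP-D3(BJ)/def2-SVP in the gas phase. Beside it stands a barrier that comes to 32.6 kcal/mol in electronic energy above the complex of the two partners at ωB97M-V/def2-TZVP//B3LYP-D3(BJ)/def2-SVP in the gas phase. How far have the four forming and breaking bonds come at that point? The four forming and breaking bonds have made 49% of their change in bond order at the transition state, on average: by that measure (under 40% early, over 60% late) it is central; where it lies on the way, in per cent of the stretch, is another measure. Do H4-C4 and O7-H7 change together or one after the other? Along the path H4-C4 and O7-H7 change together. Where on the stretch does each of these two bonds reach the midpoint of its change? H4-C4 has made half of its change by 46% of the stretch of the path in which the bonds change, and O7-H7 has made half of its change by 47% of that stretch.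

C4 gives up H4 and O7 gives up H7 in this step. Past the transition state, the distances to read are those from C4 to H4 and from O7 to H7: 75% into the stretch of the path in which the bonds change, the electronic energy at B3LYP-D3(BJ)/def2-SVP in the gas phase stands at 12.6 kcal/mol above the complex of the two partners; H4-C9 is 1.11 Å long (bond order 0.83), H7-O6 is 0.98 Å long (0.74), H4-C4 is 1.73 Å long (0.09), O7-H7 is 1.55 Å long (0.13). The path goes on beyond the point at 75% of that stretch: the energy there is still 11.3 kcal/mol above the minimum at the product end of the path. For the step as drawn, the calculation gives a reaction energy that comes to 1.3 kcal/mol in electronic energy between the minima at the two ends of the path at B3LYP-D3(BJ)/def2-SVP in the gas phase.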